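Both paths start from the same two molecules, the ketene `C[C:5](=[C:3]=O)C(C)C` and the aldehyde `CC[CH:6]=[O:4]`, and both join them in the same way. In the ketene, C5 carries a methyl group and an isopropyl group and stands in a double bond to C3, the carbon that also bears the terminal oxygen. In the aldehyde, C6 carries an ethyl group and a hydrogen and stands in a double bond to O4. Two bonds form, C5-C6 and C3-O4. C5-C3 drops to a single bond, and C6-O4 drops to a single bond. The terminal oxygen stays on C3 as the carbonyl oxygen of the new ester group. The product is a lactone with a four-membered ring. Written with labels, the route to the trans lactone is `CC(C)[C:5](C)=[C:3]=O.CC[CH:6]=[O:4]>>CC[C@H:6]1[C@:5](C)(C(C)C)[C:3](=O)[O:4]1`, and the route to the cis lactone is `CC(C)[C:5](C)=[C:3]=O.CC[CH:6]=[O:4]>>CC[C@@H:6]1[C@:5](C)(C(C)C)[C:3](=O)[O:4]1`.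

Where, then, is the fork? The list of changing bonds is the same on each side. The paths go by the names of their products, the trans lactone `CC[C@@H:6]1[O:4][C:3](=O)[C@@:5]1(C)C(C)C` and the cis lactone `CC[C@H:6]1[O:4][C:3](=O)[C@@:5]1(C)C(C)C`. The two drawings agree in the configuration at C5 and differ in the configuration at C6. Three questions are open. How high is the barrier on each path? What at the two transition states is alike, and what is different? And does any difference at the transition state go along with the barrier?

One transition state stands on each path, and its description rests on charges and bond orders. Charges are IAO charges and bond orders are Wiberg bond orders in the IAO basis, at B3LYP-D3(BJ)/def2-SVP. On position along the path, the transition state is early in both paths. Set side by side, the two paths are about the same in the share of its change in bond order that C5-C6 has made, the charge on C5, the charge on C3 and the charge on C6, all at the transition state. The progress of C3-O4 and the charge on O4 are the two questions still open at this point.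

Now the heights. Barriers are counted from the separated molecules; unless something else is named they are given in electronic energy, in the gas phase, at ωB97M-V/def2-TZVP//B3LYP-D3(BJ)/def2-SVP. The calculation finds that from the cis lactone path to the trans lactone path the barrier in electronic energy above the separated molecules at ωB97M-V/def2-TZVP//B3LYP-D3(BJ)/def2-SVP in the gas phase goes down by 2.4 kcal/mol, from 27.6 kcal/mol to 25.2 kcal/mol. In these terms, the trans lactone path is favoured over the cis lactone path, of the paths computed. A second pair of electronic barriers comes from the geometry optimisation itself: the barrier in electronic energy above the separated molecules at B3LYP-D3(BJ)/def2-SVP in the gas phase on the cis lactone path, 23.4 kcal/mol, is higher than that on the trans lactone path, 21.7 kcal/mol. And what of the products at the end of each path? The reaction energy in electronic energy between the separate, relaxed molecules of the two sides at ωB97M-V/def2-TZVP//B3LYP-D3(BJ)/def2-SVP in the gas phase on the cis lactone path, -34.4 kcal/mol, is higher than that on the trans lactone path, -35.6 kcal/mol.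

Back at the transition states, how far has the new bond between O4 and C3 come on each path? The share of its change in bond order that C3-O4 has made at the transition state of the cis lactone path, 46%, is larger than that at the transition state of the trans lactone path, 38%. And how does the charge on O4 compare between the paths? The charge on O4 at the transition state of the cis lactone path, -0.36 e, is more positive than that at the transition state of the trans lactone path, -0.43 e. Does the charge on O4 at the transition state go along with the barrier in this pair? In this pair the lower barrier in electronic energy above the separated molecules at ωB97M-V/def2-TZVP//B3LYP-D3(BJ)/def2-SVP in the gas phase goes with the more negative charge on O4 at the transition state.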